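What has to happen to the bonds in `FC(F)(F)c1cccc(/[C:1]([CH:6]=[CH2:7])=[CH:3]/[CH:4]=[CH:5]\[CH3:8])c1>>FC(F)(F)c1cccc([C:1](=[CH:6]/[CH3:7])/[CH:3]=[CH:4]\[CH:5]=[CH2:8])c1`, and what barrier does this step have?

The H8-C8 bond breaks and the H8-C7 bond forms. The step drawn here, read from left to right, is a [1,7]-sigmatropic hydrogen shift. The reactant is a triene: seven carbons in an open chain, in the order C7, C6, C1, C3, C4, C5, C8, with C6-C7, C3-C1 and C5-C4 drawn as double bonds and single bonds between them. C8 is a methyl carbon on C5, with three hydrogens, H8 among them. C7 is a methylene end on C6, with two hydrogens. C3, C4, C5 and C6 bear one hydrogen each. C1 bears no hydrogen; it carries a benzene ring, and that ring has a trifluoromethyl group meta to C1. As drawn, C3 and C8 stand on the same side of C5-C4, and C4 and C6 stand on the same side of C3-C1.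

Along the chain, every bond between the two ends changes its drawn order. C8-C5, C4-C3 and C1-C6 each rise to a double bond. C5-C4, C3-C1 and C6-C7 each drop to a single bond. The product is a triene with a new methyl carbon, C7, which holds the former H8, and a new methylene end, C8, with two hydrogens. C3 and C7 stand on the same side of the new C1-C6 double bond, and C1 and C5 stand on the same side of the new C4-C3 double bond.

Both barriers are electronic energies in the gas phase, counted from the reactant at its lowest located minimum, on geometries from B3LYP-D3(BJ)/def2-SVP. Between B3LYP-D3(BJ)/def2-SVP and B3LYP-D3(BJ)/def2-TZVP this step's barrier moves by +2.0 kcal/mol: from 21.8 kcal/mol to 23.8 kcal/mol. For that change the class's median is +2.1 kcal/mol over 151 steps computed alike; eight of ten lie between +1.8 kcal/mol and +2.7 kcal/mol; this step lies inside that span. A next step of this class computed alike: its barrier at B3LYP-D3(BJ)/def2-SVP plus the class's median, give or take 0.6 kcal/mol, is what to expect at B3LYP-D3(BJ)/def2-TZVP: it held in eight of ten or more of these steps. This step's own sum, 23.9 kcal/mol, misses its barrier at B3LYP-D3(BJ)/def2-TZVP by 0.1 kcal/mol: within the allowance.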